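The forecaster had before it two drawn structures, the pair of bonds that change, the level of theory and the medium, and no computed number of any kind. The reaction is `O[O-:6].CC[CH:1](CC)[Br:7]>>CC[CH:1](CC)[O:6]O.[Br-:7]`, and partner A is `[O-:6]O`, which bears O6, and partner B is `CC[CH:1]([Br:7])CC`, which bears C1 and Br7. As drawn, partner A is an anion whose charged oxygen is bonded to a second oxygen, and partner B carries its bromine on a carbon that also bears two ethyl groups and one hydrogen. The O6-C1 bond forms, and the C1-Br7 bond breaks.

From these structures the forecaster reasoned that the neighbouring oxygen should make the anion unusually reactive for its basicity, which would pull the barrier down. It reasoned further that the two ethyl branches would hamper access to the carbon and should push the barrier up. The forecaster assumed that the complex of the two partners would be only weakly stabilised in a polar continuum, so that the barrier should mostly be the intrinsic cost of the displacement. Weighing these effects, the forecaster expected a barrier between those of easier and harder displacements. For the geometry, the forecaster expected the bond to bromine to be clearly stretched at the saddle point. The forecaster thought that the bond to oxygen would be elongated by the ethyl groups. Both bonds were expected to be extended by like fractions, and the forecaster judged that charge transfer would stay moderate with a good leaving group. The transition state should then be central.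

The geometry comes before the energies. At the optimised saddle point the bond to the leaving group appears as C1-Br7 at 2.42 Å at the transition state, against C1-Br7 at 2.04 Å at the reactant end of the path. The blind forecast of 2.45 Å for C1-Br7 at the transition state came out 0.03 Å too long, which counts as a hit. On the other side of the carbon the incoming oxygen stands off, with O6-C1 at 2.52 Å, to be set beside O6-C1 at 1.44 Å at the product end of the path. For this distance, the blind forecast of 2.10 Å for O6-C1 at the transition state came out 0.42 Å too short. The two bonds are thus extended less evenly than the forecaster expected, with O6-C1 stretched by the larger fraction.

How far has each bond come in electronic terms? A convention is needed here: the bond orders are of Wiberg's kind, in the IAO basis and the charges are IAO charges, at B3LYP-D3(BJ)/ma-def2-SVP (with p functions on hydrogen). The saddle point shows an O6-C1 bond order of 0.17 at the transition state and a C1-Br7 bond order of 0.52. Expressed as progress, O6-C1 has covered 16% of the way to its product bond order, and C1-Br7 has covered 42% of the way to its product bond order. The bromine is found as Br7 with a charge of -0.21 e at the reactant end of the path and as Br7 with a charge of -0.57 e at the transition state, and between the two molecules partner A has given up 0.19 e of charge at the transition state. In the calculation on average the two forming and breaking bonds stand at 29% of their change in bond order at the transition state. Regarding its place along the path, the blind forecast that the transition state would be central does not hold: the transition state is early.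

There remains the height of the saddle point. Throughout what follows, energies are given in free energy (low modes after Grimme, 1 M) at ωB97M-V/def2-TZVP//B3LYP-D3(BJ)/ma-def2-SVP (with p functions on hydrogen) in a conductor-like polarizable continuum model of acetonitrile, unless something else is named, and a barrier is counted from the complex of the two partners; the geometries were optimised in that medium too. The step ends in a reaction energy in free energy (low modes after Grimme, 1 M) between the minima at the two ends of the path at ωB97M-V/def2-TZVP//B3LYP-D3(BJ)/ma-def2-SVP (with p functions on hydrogen) in a conductor-like polarizable continuum model of acetonitrile that comes to -44.7 kcal/mol. The choice of functional can be followed on fixed geometries: keeping the structures of the saddle point and of the minima on both sides as B3LYP-D3(BJ)/ma-def2-SVP (with p functions on hydrogen) gave them, the barrier in free energy (low modes after Grimme, 1 M) above the complex of the two partners in a conductor-like polarizable continuum model of acetonitrile is 7.6 kcal/mol at B3LYP-D3(BJ)/ma-def2-SVP (with p functions on hydrogen), 6.5 kcal/mol at B3LYP-D3(BJ)/def2-TZVP, 9.3 kcal/mol at M06-2X/def2-TZVP, 10.8 kcal/mol at ωB97X-D/def2-TZVP and 9.8 kcal/mol at ωB97M-V/def2-TZVP. Against the last of these values, the blind forecast of 21.0 kcal/mol for the barrier in free energy (low modes after Grimme, 1 M) above the complex of the two partners at ωB97M-V/def2-TZVP//B3LYP-D3(BJ)/ma-def2-SVP (with p functions on hydrogen) in a conductor-like polarizable continuum model of acetonitrile came out 11.2 kcal/mol too high.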